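Notes to self, starting at the reactant end, where the two partners are still separate molecules and every bond is as drawn. One partner is `[CH:7]#[N+:1][O-:2]`, a chain of three heavy atoms: carbon C7 carrying a hydrogen, then N1 with a formal positive charge, then O2 with a formal negative charge. The other is `COC(=O)[C:9](F)=[CH2:5]`, an alkene whose carbon C9 carries both the fluorine and the methyl ester group, while C5 is a plain methylene end. The product is `COC(=O)[C@:9]1(F)[CH:7]=[N:1][O:2][CH2:5]1`.

Reading the change off the drawings: two new bonds. C7-C9 forms, joining the carbon end of the three-atom chain to the substituted alkene carbon. O2-C5 forms, joining the oxygen end to the methylene carbon. In the drawn structures C7-N1 goes from triple to double, and C9-C5 drops to a single bond. The product ring is made of C9, C7, N1, O2 and C5, so it has five members, and C9 ends up as a stereocentre bearing fluorine, the ester group and two ring bonds. At the saddle point the reacting atoms form a ring of five atoms, with the ester carbonyl group s-cis to the reacting C9-C5 double bond.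

Questions to carry along the path. How do C7-C9 and O2-C5 stand at the saddle point, relative to each other? Where on the path does the transition state lie? Is there any stop on the way? How high is the climb?

Conventions, so I do not have to look them up again: charges are IAO charges and bond orders are Wiberg bond orders in the IAO basis. Also, what follows is electronic energy at B3LYP-D3(BJ)/def2-SVP in the gas phase wherever nothing else is named, with each barrier counted from the complex of the two partners.

Now walk the path. The thing to look at near the start of the stretch is the pair of distances between the ends that have to meet, and the energy at that place: at 2% of the stretch of the path in which the bonds change the electronic energy at B3LYP-D3(BJ)/def2-SVP in the gas phase is 10.3 kcal/mol above the complex of the two partners, with C7-C9 at 2.59 Å (bond order 0.04), O2-C5 at 2.50 Å (0.06).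

Next thing to locate is the top. In the calculation the transition state comes at 37% of the stretch of the path in which the bonds change. On the question of its character, judged by how far the bond changes have come, the transition state is early. On the two new bonds there, at the transition state, C7-C9 and O2-C5 are about equally far along.

Beyond the top, look at the same two distances and their bond orders again, at a place on the product side of the saddle point: at 49% of the stretch of the path in which the bonds change the electronic energy at B3LYP-D3(BJ)/def2-SVP in the gas phase is 16.9 kcal/mol above the complex of the two partners, with C7-C9 at 2.02 Å (bond order 0.49), O2-C5 at 2.12 Å (0.43).

Each new bond also has its own marker on the path. For the carbon-carbon one, C7-C9 reaches half of its change at 49% of the stretch of the path in which the bonds change. For the carbon-oxygen one, O2-C5 reaches half of its change at 53% of that stretch.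

On whether anything interrupts the way from partners to ring, the path runs in one stage.

That leaves the height. The path's own top corresponds to a 19.3 kcal/mol barrier in electronic energy above the complex of the two partners at B3LYP-D3(BJ)/def2-SVP in the gas phase. A single-point energy on the same geometries yields a 20.9 kcal/mol barrier in electronic energy above the complex of the two partners at ωB97M-V/def2-TZVP//B3LYP-D3(BJ)/def2-SVP in the gas phase.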